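Let me start with what the forecaster had in hand, and what it lacked. It saw the reactant `C[C:9](=O)[CH2:4]C[N:3]=[O:2]`, the product `C[C:9](=O)[O:2][N:3]1C[CH2:4]1` and the bonds that change, and it knew how the energies were to be obtained. It saw no energy, no length and no bond order. You can read the same things off the drawings yourself. In the reactant the acetyl carbon C9 is bonded to the methylene carbon C4, and one further carbon along the chain stands the nitroso group, N3 doubly bonded to O2. In the product the acetyl group hangs on O2, and N3 sits in a three-membered ring with C4 and the carbon between them. So C4-C9 breaks, C9-O2 forms, C4-N3 forms, and N3-O2 drops to a single bond. The reacting atoms C4, C9, O2 and N3 make up a ring of four atoms at the transition state.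

How did the forecaster get from there to numbers? The forecaster pictured all the changes happening at once, with the acetyl group passing from carbon to oxygen as the small ring closes. It reasoned that a carbon-carbon single bond would have to be largely broken and that the nitrogen-oxygen double bond would have to be given up. It thought that the electrophilic acetyl carbon should help by accepting the oxygen, but it judged that nothing else would make the step easy. The forecaster concluded that the climb should be costly. For the geometry, it expected C4-C9 to be stretched past a normal single bond yet still unsevered, and it expected C9-O2 to stand at a like intermediate stage. The forecaster argued that breaking and making would balance and that the overall energy change would be small, so it expected a central transition state.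

Now the calculation, beginning with the geometry of the saddle point. What is vibrating there? The optimised structure has a single imaginary frequency of 734i cm-1, and C9-O2 makes up 51% of the stretching of the three forming and breaking bonds in the imaginary mode. Take the breaking bond next. It starts with C4-C9 at 1.53 Å at the reactant end of the path, and the saddle point shows C4-C9 at 2.21 Å at the transition state. On this length, the forecast of 2.05 Å for C4-C9 is 0.16 Å shorter than the calculated value. Where does the new bond to oxygen stand? The computed structure has C9-O2 at 1.91 Å, on its way to C9-O2 at 1.36 Å at the product end of the path. The blind forecast of 1.95 Å for C9-O2 at the transition state is 0.04 Å longer than the calculated value and counts as a hit. The ring-closing contact completes the set, with C4-N3 at 1.87 Å.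

Lengths tell you where the atoms are; how far has the bonding itself come? A word on conventions: the charges are IAO charges and the bond orders are of Wiberg's kind, in the IAO basis, at B3LYP-D3(BJ)/def2-SVP. Bond by bond, C4-C9 stands at 68% of its change in bond order at the transition state, and C9-O2 stands at 31% of its change in bond order. For the ring closure, C4-N3 stands at 46% of its change in bond order. Over the set, the three forming and breaking bonds have made 48% of their change in bond order on average. As for the place of the saddle point along the path, the blind forecast that the transition state would be central holds: this is a central transition state.

That leaves the energies, and you need the convention once: energies are given in electronic energy at ωB97M-V/def2-TZVP//B3LYP-D3(BJ)/def2-SVP in the gas phase, unless something else is named, and a barrier is counted from the minimum at the reactant end of the path. From end to end the calculation finds a -4.1 kcal/mol reaction energy in electronic energy between the minima at the two ends of the path at ωB97M-V/def2-TZVP//B3LYP-D3(BJ)/def2-SVP in the gas phase. And how high is the climb? The four-membered saddle point comes with a barrier of 76.5 kcal/mol in electronic energy above the minimum at the reactant end of the path at ωB97M-V/def2-TZVP//B3LYP-D3(BJ)/def2-SVP in the gas phase. Set against that number, the blind forecast of 48.0 kcal/mol for the barrier in electronic energy above the minimum at the reactant end of the path at ωB97M-V/def2-TZVP//B3LYP-D3(BJ)/def2-SVP in the gas phase lies 28.5 kcal/mol under the calculated value.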